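Which bonds have to be made, and which broken, as you read across `C/[N:4]=[N+:5](\C)[N-:6]C1CC1.C1C[CH:2]=[CH:9]O1>>C[N:4]1[N:5](C)[N:6](C2CC2)[C@@H:2]2CCO[C@H:9]12`?

As drawn, from left to right, this step is a 1,3-dipolar cycloaddition of an azimine to an alkene.

Take the labels one at a time. N4-C9 forms and N6-C2 forms, and those are the two new bonds. Nothing breaks outright: N4-N5 drops to a single bond, and C9-C2 drops to a single bond.

What is the left-hand molecule? It is an open chain of three nitrogens, N4, N5 and N6, with a double bond between N4 and N5 and a single bond between N5 and N6. Look at the formal charges: N5 carries a plus, N6 carries a minus, and the molecule as a whole is neutral. What sits on those nitrogens? N4 bears a methyl group, N5 bears another methyl group, and N6 bears a cyclopropyl group.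

And the alkene? It is a five-membered ring of four carbons and one oxygen, with its double bond between C2 and C9. C9 is joined to the ring oxygen and carries one hydrogen; C2 is joined to a ring methylene and carries one hydrogen. You can now pair the ends: N4, with its methyl group, bonds to C9, the carbon bearing oxygen, and N6, with its cyclopropyl group, bonds to C2.

At the saddle point of this step, which is endo, the reacting atoms form a ring of five atoms.

What is new in the product? A five-membered ring of N4, N5, N6, C2 and C9, fused to the oxygen ring along C2-C9. The formal charges are gone, C9 now bears N4 beside the ring oxygen, and C2 now bears N6.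

Counted from the separated molecules: electronic energies, gas phase, geometries from B3LYP-D3(BJ)/def2-SVP throughout.

+6.2 kcal/mol: by so much this step's barrier moves from B3LYP-D3(BJ)/def2-SVP, 12.6 kcal/mol, to ωB97M-V/def2-TZVP, 18.8 kcal/mol.

Eight of ten of the 154 steps of its class computed alike show a move between +5.4 kcal/mol and +9.5 kcal/mol, with a median of +7.6 kcal/mol: this step lies inside that span.

Add the class's median to a barrier at B3LYP-D3(BJ)/def2-SVP: in eight of ten or more of these steps the sum lay within 2.2 kcal/mol of the barrier at ωB97M-V/def2-TZVP; on a next step of the class allow for as much.

For this step too the sum came within the allowance: 20.2 kcal/mol, 1.4 kcal/mol from its barrier at ωB97M-V/def2-TZVP.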